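Start with the frontier orbitals for `Fc1ccc(C[C:1]#[CH:4])cc1.C[BH:7]C>>C[B:7](C)[C:1](Cc1ccc(F)cc1)=[CH2:4]`, where partner A is `[CH:4]#[C:1]Cc1ccc(F)cc1`, which bears C1 and C4, and partner B is `C[BH:7]C`, which bears H7 and B7. The filled levels are the HOMO of partner A at -6.7 eV at B3LYP-D3(BJ)/def2-SVP and the HOMO of partner B at -8.3 eV at B3LYP-D3(BJ)/def2-SVP. The empty ones are the LUMO of partner A at -0.7 eV at B3LYP-D3(BJ)/def2-SVP and the LUMO of partner B at -0.7 eV at B3LYP-D3(BJ)/def2-SVP. Which filled level sits closer to the other partner's empty level? The gap from the HOMO of partner B to the LUMO of partner A at B3LYP-D3(BJ)/def2-SVP, 7.7 eV, is larger than the gap from the HOMO of partner A to the LUMO of partner B at B3LYP-D3(BJ)/def2-SVP, 6.0 eV.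

As drawn, from left to right, this step is a hydroboration of an alkyne by a free monomeric borane, boron and hydrogen adding to one side over four centres.

Now read the drawing. C1 is the inner carbon of the triple bond and carries the methylene group that leads to the fluorinated benzene ring. C4 is the terminal carbon and keeps its own hydrogen. B7 carries two methyl groups and H7. Two bonds form, C1-B7 and C4-H7, and B7-H7 breaks. The link between C1 and C4 is triple on the left and double on the right. Open questions: how far has each bond come at the saddle point, which new bond moves first, what does bending each partner cost, and how high is the climb?

Geometry comes next. The saddle point shows 1.78 Å for C1-B7 and 1.83 Å for C4-H7 and 1.25 Å for B7-H7 at the transition state. For scale, the bond that breaks starts at a B7-H7 distance of 1.21 Å at the reactant end of the path. The new bonds finish at a C1-B7 distance of 1.58 Å at the product end of the path and a C4-H7 distance of 1.09 Å.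

Before going on to progress, a convention: charges are IAO charges and bond orders are Wiberg bond orders in the IAO basis, at B3LYP-D3(BJ)/def2-SVP. C1-B7 stands at 49% of its change in bond order at the transition state, and C4-H7 stands at 13% of its change in bond order. For the bond that breaks, B7-H7 stands at 22% of its change in bond order. On average the three forming and breaking bonds stand at 28% of their change in bond order, and the transition state is early.

Which new bond moves first? Along the path C1-B7 changes before C4-H7, and the path runs in one stage.

Energies now: the level is ωB97M-V/def2-TZVP//B3LYP-D3(BJ)/def2-SVP in the gas phase, the energies are given in free energy (harmonic, 1 atm) and a barrier is counted from the separated molecules, unless something else is named. What does it cost to bend each partner into shape? The electronic distortion energy of partner A at B3LYP-D3(BJ)/def2-SVP in the gas phase, 7.0 kcal/mol, is smaller than that of partner B, 19.4 kcal/mol. Against that cost stands an electronic interaction energy of -25.8 kcal/mol between the two distorted partners at the transition state at B3LYP-D3(BJ)/def2-SVP in the gas phase.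

How high is the climb? The calculation gives a 15.5 kcal/mol barrier above the separated molecules, in free energy (harmonic, 1 atm) at ωB97M-V/def2-TZVP//B3LYP-D3(BJ)/def2-SVP in the gas phase. And where does the step end? It closes with a -34.0 kcal/mol reaction energy between the separate, relaxed molecules of the two sides, in free energy (harmonic, 1 atm) at ωB97M-V/def2-TZVP//B3LYP-D3(BJ)/def2-SVP in the gas phase.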